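I start with what is drawn. One molecule is the ketene `CC(C)[C:6](C)=[C:3]=O`. C6 carries a methyl group and an isopropyl group, and C3 carries the ketene oxygen. The other molecule is the aldehyde `COC[CH:5]=[O:1]`. C5 carries a hydrogen and a methoxymethyl group, and O1 is its carbonyl oxygen.

Now I pair the atoms. C6-C5 forms. C3-O1 forms. That makes two new bonds. C6-C3 drops to a single bond, and C5-O1 drops to a single bond. I write the whole change as `CC(C)[C:6](C)=[C:3]=O.COC[CH:5]=[O:1]>>COC[C@@H:5]1[C@@:6](C)(C(C)C)[C:3](=O)[O:1]1`. The product is a lactone with a four-membered ring.

Where is the fork? Both paths make these same bonds, so the bonds cannot separate them. I compare the drawn products instead. C5 has the same configuration in both. C6 does not. The trans lactone path ends in `COC[C@H:5]1[O:1][C:3](=O)[C@:6]1(C)C(C)C`, and the cis lactone path ends in `COC[C@H:5]1[O:1][C:3](=O)[C@@:6]1(C)C(C)C`. I keep my eye on the two groups on C6. One of them shares a side of the ring with the methoxymethyl group on C5.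

The forecaster reasoned that the cis lactone puts the methoxymethyl group on the same side of the ring as the isopropyl group. It reasoned that the trans lactone puts that group on the same side as the methyl group. The forecaster thought that the branched isopropyl group would cost more against the chain than the methyl group would. The forecaster expected that the trans lactone path would have the lower barrier. It also guessed a figure for the gap to the cis lactone path.

What follows is electronic energy at ωB97M-V/def2-TZVP on geometries from B3LYP-D3(BJ)/def2-SVP in the gas phase wherever nothing else is named, with each barrier counted from the separated molecules. The barriers first: the blind forecast that the trans lactone path would have the lower barrier holds: the barrier in electronic energy above the separated molecules at ωB97M-V/def2-TZVP//B3LYP-D3(BJ)/def2-SVP in the gas phase on the trans lactone path, 24.2 kcal/mol, is lower than that on the cis lactone path, 25.9 kcal/mol. The blind forecast of 2.0 kcal/mol for the gap by which the trans lactone path would lie below the other, both barriers taken in electronic energy above the separated molecules at ωB97M-V/def2-TZVP//B3LYP-D3(BJ)/def2-SVP in the gas phase, came out 0.3 kcal/mol too large, which counts as a hit.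

I commit to the comparison of the two saddle points. The trans lactone path is favoured over the cis lactone path, of the paths computed, and the barrier in electronic energy above the separated molecules at ωB97M-V/def2-TZVP//B3LYP-D3(BJ)/def2-SVP in the gas phase of the cis lactone path lies 1.7 kcal/mol above that of the trans lactone path.

I check the products next. The reaction energy in electronic energy between the separate, relaxed molecules of the two sides at ωB97M-V/def2-TZVP//B3LYP-D3(BJ)/def2-SVP in the gas phase on the trans lactone path, -37.4 kcal/mol, and that on the cis lactone path, -37.2 kcal/mol, are about the same.

Now I look inside the two transition states, at the forming bonds. By bond order is meant the Wiberg bond order in the IAO basis, at B3LYP-D3(BJ)/def2-SVP. The two paths are about the same in the mean share of their change in bond order that the two forming bonds have made and the share of its change in bond order that C6-C5 has made, all at the transition state.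

That leaves what differs. I take C3-O1 on its own. The share of its change in bond order that C3-O1 has made at the transition state of the cis lactone path, 32%, is smaller than that at the transition state of the trans lactone path, 39%.

Then I take the balance between the two forming bonds on each path. The synchronicity at the transition state of the cis lactone path, 0.95, is larger than that at the transition state of the trans lactone path, 0.89. I stay with the cis lactone path for a moment. C6-C5 and C3-O1 are about equally far along at the transition state of the cis lactone path.

How far along the road do the two saddle points stand? The transition state is early in both paths.

One last comparison of the two barriers remains. The barrier in electronic energy above the separated molecules at B3LYP-D3(BJ)/def2-SVP in the gas phase on the trans lactone path, 20.2 kcal/mol, is lower than that on the cis lactone path, 22.2 kcal/mol.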